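Notes on one change. Two ylides, `[CH2-:2]/[N+:8](C)=[CH:1]/[C:7](C)=O` with an acetyl group and `[CH2-:2]/[N+:8](C)=[CH:1]/C#N` with a cyano group, each meet propyne, `[CH:9]#[C:6]C`. In both, N8 carries a methyl and sits between C1 and C2. C2 is a bare methylene end, and C1 bears the group that varies. On the alkyne, C6 bears the methyl and C9 the hydrogen. C1-C6 and C2-C9 form, so the change sits on an atom that gains a bond, and the acetyl or cyano group ends up next to the methyl on C6. The product is a five-membered ring with one nitrogen.

The forecaster pictured the filled orbital of the ylide meeting the empty orbital of the alkyne. It reasoned that anything pulling electron density out of the ylide would raise the barrier. The forecaster argued that the acetyl carbonyl would delocalise into the ylide and lower its reacting orbital noticeably. It also expected the methyl and oxygen of the acetyl group to meet the methyl on C6 at some distortion cost as C1-C6 forms. The slim cyano group should stabilise the ylide somewhat less by conjugation, and it should offer almost no resistance to the incoming alkyne carbon. The forecaster concluded that the cyano member would have the lower barrier by a modest but clear margin.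

Barriers are counted from the separated molecules; unless something else is named they are given in electronic energy, in the gas phase, at ωB97M-V/def2-TZVP//B3LYP-D3(BJ)/def2-SVP. The blind forecast that the cyano member would have the lower barrier holds: the barrier in electronic energy above the separated molecules at ωB97M-V/def2-TZVP//B3LYP-D3(BJ)/def2-SVP in the gas phase for the cyano member, 3.3 kcal/mol, is lower than that for the acetyl member, 6.3 kcal/mol. As for the size of the gap, the blind forecast of 1.5 kcal/mol for the gap by which the cyano member would lie below the other, both barriers taken in electronic energy above the separated molecules at ωB97M-V/def2-TZVP//B3LYP-D3(BJ)/def2-SVP in the gas phase, came out 1.5 kcal/mol too small, which counts as a hit. For the swap on C1, the barrier in electronic energy above the separated molecules at ωB97M-V/def2-TZVP//B3LYP-D3(BJ)/def2-SVP in the gas phase of the acetyl member lies 3.0 kcal/mol above that of the cyano member.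

Now the two transition states, side by side. The group stands on C1. The bonds to ask about are C1-C6, then C2-C9. The charges on the carbons of those bonds come with them. Charges are IAO charges and bond orders are Wiberg bond orders in the IAO basis, at B3LYP-D3(BJ)/def2-SVP. The two members are about the same in the share of its change in bond order that C1-C6 has made, the share of its change in bond order that C2-C9 has made, the charge on C1, the charge on C6 and the charge on C9, all at the transition state. The transition state is early in both members.

That leaves the methylene end of the ylide. The calculation has C2 with a charge of -0.20 e at the transition state of the acetyl member and C2 with a charge of -0.22 e at the transition state of the cyano member.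

Next, the product side of the step. The reaction energy in electronic energy between the separate, relaxed molecules of the two sides at ωB97M-V/def2-TZVP//B3LYP-D3(BJ)/def2-SVP in the gas phase for the acetyl member, -74.7 kcal/mol, is higher than that for the cyano member, -77.0 kcal/mol.

One more look at the barrier pair. The barrier in electronic energy above the separated molecules at B3LYP-D3(BJ)/def2-SVP in the gas phase for the acetyl member, 2.9 kcal/mol, is higher than that for the cyano member, 0.6 kcal/mol.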